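`O=[C:8]1[CH:6]=[C:1](c2ccccc2)[C@H:9]1Cl`

The bonds to be made and broken lie among C8, C6, C1 and C9, in the reaction `O=[C:8]1[CH:6]=[C:1](c2ccccc2)[C@H:9]1Cl>>O=[C:8]=[CH:6]/[C:1](c1ccccc1)=[CH:9]/Cl`. As drawn, from left to right, this step is an electrocyclic ring opening of a cyclobutenone to a vinylketene.

On the left stands a four-membered carbon ring. C8 carries the ketone oxygen, C6 bears one hydrogen, C1 carries a phenyl group, and C9 bears one hydrogen and a chlorine atom. C9 is the one stereocentre drawn in this molecule. On the right stands an open chain with the heavy-atom sequence oxygen, C8, C6, C1, C9, chlorine, and the phenyl group as a branch at C1. C8 is the central carbon of the ketene unit, flanked by the oxygen and C6. C8-C9 breaks, and the ring is gone. The product joins no pair of atoms that was unbonded in the reactant. C8-C6 rises to a double bond, C1-C9 rises to a double bond, and C6-C1 drops to a single bond. C9 is now an alkene carbon, and the double bond it shares with C1 is drawn with a defined configuration.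

The energies are electronic, in the gas phase; one set of geometries, optimised at B3LYP-D3(BJ)/def2-SVP, serves both levels; a reaction energy is the difference between the reactant and the product, each at its lowest located minimum. For this step the calculation gives a reaction energy of 1.7 kcal/mol at B3LYP-D3(BJ)/def2-SVP and of -0.2 kcal/mol at B3LYP-D3(BJ)/def2-TZVP; that is a shift of -1.9 kcal/mol; the two levels give the reaction energy opposite signs. For this class (919 counted steps), the shift has a median of -1.8 kcal/mol, eight of ten from -2.9 kcal/mol to -0.7 kcal/mol; this step is among those counted and lies inside that span. As to a further step of the class, take 1.8 kcal/mol off its reaction energy at B3LYP-D3(BJ)/def2-SVP to estimate the one at B3LYP-D3(BJ)/def2-TZVP; the margin is 1.1 kcal/mol, as far as that span reaches from the median; the margin tells how well the one level can stand in for the other in this class, not how accurate either is. For this step the rule yields 1.7 kcal/mol less 1.8 kcal/mol, that is -0.1 kcal/mol; the calculation at B3LYP-D3(BJ)/def2-TZVP has -0.2 kcal/mol, a gap of 0.1 kcal/mol, inside the margin.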